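In the furan `Br[c:6]1o[cH:9][cH:8][cH:2]1` the bromine sits on C6, a ring carbon next to the ring oxygen. The other carbon next to that oxygen, C9, carries only hydrogen, as do C2 and C8 between them. The partner `C=CC(=O)[CH:3]=[CH2:7]` is a ketone with a vinyl group on each side of the carbonyl carbon. Only one of these vinyl groups reacts: C3 is bonded to the carbonyl carbon, and C7 is the methylene end. In the product `C=CC(=O)[C@@H:3]1[C@@H:9]2O[C@@:6](Br)([CH:2]=[CH:8]2)[CH2:7]1` two new bonds are drawn. C6-C7 forms at the carbon that bears bromine, and C9-C3 forms at the unsubstituted carbon. Within the former furan, C6-C2 and C8-C9 each drop to a single bond, while C2-C8 rises to a double bond; C7-C3 drops to a single bond. The oxygen then bridges C6 and C9, and the second vinyl group and the carbonyl group remain as drawn in the reactant.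

At the saddle point the reacting atoms form a ring of six atoms, in the exo arrangement with the enone s-cis. This structure and the minima on both sides were optimised at B3LYP-D3(BJ)/def2-SVP in the gas phase; every other level enters as a single point on those geometries. Two questions are open. How high is the barrier at the level of the geometries, and by how much does the number differ at each of the other three levels?

On the convention, what follows is electronic energy at B3LYP-D3(BJ)/def2-SVP in the gas phase wherever nothing else is named, with each barrier counted from the separated molecules. The shifts come before the barriers themselves. For the level with the same functional name, in electronic energy in the gas phase, the change from B3LYP-D3(BJ)/def2-SVP to B3LYP/6-31G(d)//B3LYP-D3(BJ)/def2-SVP raises the barrier, counted from the separated molecules, by 8.1 kcal/mol (this shift includes the effect of dropping the dispersion correction). For the next level, in electronic energy in the gas phase, the change from B3LYP-D3(BJ)/def2-SVP to M06-2X/def2-TZVP//B3LYP-D3(BJ)/def2-SVP raises the barrier, counted from the separated molecules, by 3.8 kcal/mol. For the remaining one, in electronic energy in the gas phase, the change from B3LYP-D3(BJ)/def2-SVP to PBE0-D3(BJ)/def2-TZVP//B3LYP-D3(BJ)/def2-SVP lowers the barrier, counted from the separated molecules, by 1.3 kcal/mol.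

As for the barriers in the same order of levels, with the saddle point and the minima on both sides kept as optimised at B3LYP-D3(BJ)/def2-SVP, the barrier in electronic energy above the separated molecules in the gas phase comes to 13.6 kcal/mol at B3LYP-D3(BJ)/def2-SVP, 21.8 kcal/mol at B3LYP/6-31G(d), 17.4 kcal/mol at M06-2X/def2-TZVP and 12.4 kcal/mol at PBE0-D3(BJ)/def2-TZVP.

The reaction energies belong to a separate question: where does the bicyclic product lie relative to the two reactants? The geometry's own level yields a reaction energy in electronic energy between the separate, relaxed molecules of the two sides at B3LYP-D3(BJ)/def2-SVP in the gas phase that comes to -13.0 kcal/mol. The first single point has a reaction energy in electronic energy between the separate, relaxed molecules of the two sides at B3LYP/6-31G(d)//B3LYP-D3(BJ)/def2-SVP in the gas phase that comes to -6.7 kcal/mol. Next stands a reaction energy in electronic energy between the separate, relaxed molecules of the two sides at M06-2X/def2-TZVP//B3LYP-D3(BJ)/def2-SVP in the gas phase that comes to -13.8 kcal/mol. The series closes with a reaction energy in electronic energy between the separate, relaxed molecules of the two sides at PBE0-D3(BJ)/def2-TZVP//B3LYP-D3(BJ)/def2-SVP in the gas phase that comes to -18.7 kcal/mol.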